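The first thing I do with a reaction like this is look at what hangs on the reacting atoms. `CC(=O)/[CH:6]=[N+:2](\C)[CH2-:9]` carries a carbonyl group on C6, and that carbonyl carbon bears a methyl group. C6 is double-bonded to N2, which has a methyl group of its own and the formal positive charge. On the other side of N2 sits C9, a bare methylene with the formal negative charge. In `C[CH:8]=[CH2:1]`, propene, C8 carries the methyl group and C1 is the bare methylene end. So each molecule has one end with a group on it and one bare end, and they can meet in two ways.

One way of joining them is `CC(=O)/[CH:6]=[N+:2](\C)[CH2-:9].C[CH:8]=[CH2:1]>>CC(=O)[C@@H:6]1[N:2](C)[CH2:9][C@H:8](C)[CH2:1]1`. Here C6-C1 forms, C9-C8 forms and C1-C8 and C6-N2 each drop to a single bond, and the two carbons holding groups, C6 and C8, end up apart in the ring, as in `CC(=O)[C@H:6]1[CH2:1][C@@H:8](C)[CH2:9][N:2]1C`. The other way turns the propene round: C6-C8 forms and C9-C1 forms, and those two substituted carbons end up bonded to each other, as in `CC(=O)[C@H]1[C@H](C)CCN1C`. Either way a ring of five atoms with one nitrogen closes.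

Each pairing also goes by two names. On an endo path the methyl on the alkene points to the side of the dipole's middle atom, and on an exo path away from it. `CC(=O)[C@H:6]1[CH2:1][C@@H:8](C)[CH2:9][N:2]1C` has `CC(=O)[C@@H:6]1[CH2:1][C@@H:8](C)[CH2:9][N:2]1C` as its counterpart, and `CC(=O)[C@H:6]1[C@H:8](C)[CH2:1][CH2:9][N:2]1C` has `CC(=O)[C@@H:6]1[C@H:8](C)[CH2:1][CH2:9][N:2]1C`; each pair differs in the drawn configuration at C6. That gives four paths to follow. How long are the two new bonds at each transition state? What barrier does each path show from the same starting molecules? Can the calculation separate the paths at all?

Start with the pairing drawn above, in its endo form. In the optimised structure, C9-C8 at the transition state of the endo substituted carbons apart path, 2.25 Å, is shorter than C6-C1, 2.46 Å. Before any energy, the footing: unless something else is named, an energy here is an electronic energy at ωB97M-V/def2-TZVP on geometries from B3LYP-D3(BJ)/def2-SVP in the gas phase and a barrier is counted from the separated molecules. This path comes to a barrier on the endo substituted carbons apart path of 5.8 kcal/mol in electronic energy above the separated molecules at ωB97M-V/def2-TZVP//B3LYP-D3(BJ)/def2-SVP in the gas phase.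

Now turn the propene round and take the exo form, where C6 meets C8. The calculation finds that C9-C1 at the transition state of the exo substituted carbons bonded path, 2.23 Å, is shorter than C6-C8, 2.53 Å. This one has a barrier on the exo substituted carbons bonded path of 4.6 kcal/mol in electronic energy above the separated molecules at ωB97M-V/def2-TZVP//B3LYP-D3(BJ)/def2-SVP in the gas phase.

Next comes the endo form of that same pairing. Here C9-C1 at the transition state of the endo substituted carbons bonded path, 2.20 Å, is shorter than C6-C8, 2.53 Å. Computed from the same zero, this path shows a barrier on the endo substituted carbons bonded path of 5.5 kcal/mol in electronic energy above the separated molecules at ωB97M-V/def2-TZVP//B3LYP-D3(BJ)/def2-SVP in the gas phase.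

Back to the pairing of C6 with C1, now in its exo form. For this structure, C6-C1 at the transition state of the exo substituted carbons apart path, 2.45 Å, is longer than C9-C8, 2.27 Å. It comes to a barrier on the exo substituted carbons apart path of 5.0 kcal/mol in electronic energy above the separated molecules at ωB97M-V/def2-TZVP//B3LYP-D3(BJ)/def2-SVP in the gas phase.

Set side by side, the four paths cover a range of 1.2 kcal/mol between the lowest and the highest value of the barrier in electronic energy above the separated molecules at ωB97M-V/def2-TZVP//B3LYP-D3(BJ)/def2-SVP in the gas phase in the series. What of the two exo paths? The barrier in electronic energy above the separated molecules at ωB97M-V/def2-TZVP//B3LYP-D3(BJ)/def2-SVP in the gas phase of the exo substituted carbons bonded path and that of the exo substituted carbons apart path lie 0.4 kcal/mol apart, which counts as about the same. On that pair, the exo substituted carbons bonded path and the exo substituted carbons apart path lie too close to name a winner. And the two paths that differ in both pairing and name? Going from the endo substituted carbons apart path to the exo substituted carbons bonded path lowers the barrier in electronic energy above the separated molecules at ωB97M-V/def2-TZVP//B3LYP-D3(BJ)/def2-SVP in the gas phase by 1.2 kcal/mol, from 5.8 kcal/mol to 4.6 kcal/mol. Within the bonded pairing, the barrier in electronic energy above the separated molecules at ωB97M-V/def2-TZVP//B3LYP-D3(BJ)/def2-SVP in the gas phase of the exo substituted carbons bonded path and that of the endo substituted carbons bonded path lie 0.9 kcal/mol apart, which counts as about the same. For the two endo paths, the barrier in electronic energy above the separated molecules at ωB97M-V/def2-TZVP//B3LYP-D3(BJ)/def2-SVP in the gas phase on the endo substituted carbons apart path, 5.8 kcal/mol, and that on the endo substituted carbons bonded path, 5.5 kcal/mol, are about the same.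

What about the transition states themselves? For what comes next, bond orders are Wiberg bond orders in the IAO basis and charges are IAO charges, at B3LYP-D3(BJ)/def2-SVP. On position along the path, the transition state is early in all four paths. Which charge does C6 carry, the carbon with the carbonyl group? The calculation has C6 with a charge of -0.17 e at the transition state of the endo substituted carbons apart path and C6 with a charge of -0.19 e at the transition state of the exo substituted carbons bonded path. The other two paths show C6 with a charge of -0.17 e at the transition state of the endo substituted carbons bonded path and C6 with a charge of -0.17 e at the transition state of the exo substituted carbons apart path. At the bare end of the propene there is C1 with a charge of -0.31 e at the transition state of the endo substituted carbons apart path, and on the rival pairing C1 with a charge of -0.31 e at the transition state of the exo substituted carbons bonded path.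

Each path ends in its own ring, and each ring has its reaction energy. For `CC(=O)[C@H]1C[C@@H](C)CN1C` the calculation has a reaction energy of -60.8 kcal/mol in electronic energy between the separate, relaxed molecules of the two sides at ωB97M-V/def2-TZVP//B3LYP-D3(BJ)/def2-SVP in the gas phase on the endo substituted carbons apart path. `CC(=O)[C@H]1[C@H](C)CCN1C` comes with a reaction energy of -61.2 kcal/mol in electronic energy between the separate, relaxed molecules of the two sides at ωB97M-V/def2-TZVP//B3LYP-D3(BJ)/def2-SVP in the gas phase on the exo substituted carbons bonded path. `CC(=O)[C@@H]1[C@H](C)CCN1C` comes with a reaction energy of -60.0 kcal/mol in electronic energy between the separate, relaxed molecules of the two sides at ωB97M-V/def2-TZVP//B3LYP-D3(BJ)/def2-SVP in the gas phase on the endo substituted carbons bonded path. And `CC(=O)[C@@H]1C[C@@H](C)CN1C` stands at a reaction energy of -60.8 kcal/mol in electronic energy between the separate, relaxed molecules of the two sides at ωB97M-V/def2-TZVP//B3LYP-D3(BJ)/def2-SVP in the gas phase on the exo substituted carbons apart path.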